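How high is the barrier for this step, and how far have the new bonds come when the system stands at the top of it?

Begin with what the forecaster could see, and what it could not. It saw the structures, the bonds that change, the level, the medium and what was being asked, and it saw no number of the calculation. Let us read the same drawing. The step as drawn is `CC(=O)[N-:6]/[N+:2](C)=[N:8]/C(F)F.N#CC[C:3]#[CH:7]>>CC(=O)[N:6]1[N:2](C)[N:8](C(F)F)[CH:7]=[C:3]1CC#N`. As drawn, from left to right, this step is a 1,3-dipolar cycloaddition of an azimine to an alkyne. Partner A is `CC(=O)[N-:6]/[N+:2](C)=[N:8]/C(F)F`, which bears N2, N6 and N8, and partner B is `[CH:7]#[C:3]CC#N`, which bears C3 and C7.

Look at partner A. N2 stands in the middle of the three nitrogens and bears the methyl group and the formal positive charge. N6 bears the acetyl group and the formal negative charge. N8 bears the difluoromethyl group and is drawn double to N2. In partner B, C7 is the terminal alkyne carbon with its hydrogen, and C3 is the internal alkyne carbon with the cyanomethyl group. The product holds a five-membered ring. That ring runs through N6, N2, N8, C7 and C3. N8-C7 forms and N6-C3 forms. N8-N2 drops to a single bond. The triple bond between C3 and C7 is drawn double in the product.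

Here is how the forecaster reasoned from that drawing. The forecaster reasoned that the acetyl group would make N6 a less available end of the dipole. It expected C3 to be the harder carbon to reach, with the cyanomethyl group on it. N8 should attack the open terminal carbon C7 with less trouble. The forecaster concluded that N8-C7 would be considerably further on at the transition state than N6-C3, which should still be long. As to the height, the forecaster thought the dipole would be reactive and somewhat damped by the acetyl group. It reasoned that turning a pi bond and a dipole into two sigma bonds should release a great deal of energy. It reasoned that a step so strongly downhill should reach its transition state early. It guessed a barrier from the complex and a length for each forming bond, and it expected an early transition state.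

From here on we go by the calculation, and unless something else is named, an energy here is an electronic energy at B3LYP-D3(BJ)/def2-TZVP on geometries from B3LYP-D3(BJ)/def2-SVP in the gas phase and a barrier is counted from the complex of the two partners. Let us take the path as a whole. The path has a single stage. Across that path the calculation gives a reaction energy that comes to -51.3 kcal/mol between the minima at the two ends of the path, in electronic energy at B3LYP-D3(BJ)/def2-TZVP//B3LYP-D3(BJ)/def2-SVP in the gas phase.

Next come the frontier orbitals of the two molecules. Partner A has the HOMO of partner A at -7.2 eV at B3LYP-D3(BJ)/def2-SVP and the LUMO of partner A at -2.2 eV at B3LYP-D3(BJ)/def2-SVP. Partner B has the HOMO of partner B at -8.1 eV at B3LYP-D3(BJ)/def2-SVP and the LUMO of partner B at 0.0 eV at B3LYP-D3(BJ)/def2-SVP. The gap from the HOMO of partner A to the LUMO of partner B at B3LYP-D3(BJ)/def2-SVP, 7.2 eV, is larger than the gap from the HOMO of partner B to the LUMO of partner A at B3LYP-D3(BJ)/def2-SVP, 5.9 eV.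

Then comes the cost of reaching the transition state. Each partner must be distorted into the shape it has there, and the distorted partners then interact. The electronic distortion energy of partner A at B3LYP-D3(BJ)/def2-SVP in the gas phase, 14.2 kcal/mol, is larger than that of partner B, 9.8 kcal/mol. For this accounting the computed result is a 4.0 kcal/mol barrier above the separated molecules, in electronic energy at B3LYP-D3(BJ)/def2-SVP in the gas phase. The 14.2 kcal/mol of electronic energy to distort partner A, the 9.8 kcal/mol of electronic energy to distort partner B and the electronic interaction energy of -20.0 kcal/mol between them add up to the barrier of 4.0 kcal/mol in electronic energy above the separated molecules at B3LYP-D3(BJ)/def2-SVP in the gas phase. The height you asked about comes out as a 19.1 kcal/mol barrier above the complex of the two partners, in electronic energy at B3LYP-D3(BJ)/def2-TZVP//B3LYP-D3(BJ)/def2-SVP in the gas phase. The blind forecast of 16.0 kcal/mol for the barrier in electronic energy above the complex of the two partners at B3LYP-D3(BJ)/def2-TZVP//B3LYP-D3(BJ)/def2-SVP in the gas phase proved 3.1 kcal/mol too low.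

Turn now to the geometry of the saddle point. The optimised structure has N8-C7 measuring 2.15 Å at the transition state. The forecast of 2.15 Å for N8-C7 proved exactly right, which counts as a hit. The other forming bond appears with N6-C3 measuring 2.18 Å. The forecast of 2.45 Å for N6-C3 proved 0.27 Å too long. Set side by side, N8-C7 at the transition state, 2.15 Å, and N6-C3, 2.18 Å, are about the same. The ring itself has N8-C7 measuring 1.43 Å at the product end of the path and N6-C3 measuring 1.43 Å.

That leaves your second question, on the bonding at the top. For the bonding itself, the bond orders are of Wiberg's kind, in the IAO basis and the charges are IAO charges, at B3LYP-D3(BJ)/def2-SVP. The bond order of N8-C7 at the transition state, 0.33, and that of N6-C3, 0.30, are about the same. The bonds that the partners bring with them show N8-N2 with a bond order of 1.28 at the transition state, C7-C3 with a bond order of 2.49 and N6-N2 with a bond order of 1.31. Along the path N8-C7 and N6-C3 change together. At the transition state, N8-C7 and N6-C3 are about equally far along. Counted as progress, N8-C7 has covered 32% of the way to its product bond order at the transition state, and N6-C3 has covered 29% of the way to its product bond order. On average the two forming bonds stand at 30% of their change in bond order. The blind forecast that the transition state would be early holds: this is an early transition state.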